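`NS(=O)(=O)c1cc[c:8](-[n:9]2[c:4](-[c:6]3[c:1]([OH:7])ccc(O)[cH:10]3)[cH:12]c(-c3ccc(Cl)cc3)[n:5]2)[cH:2]c1`

A: The moving part is C4-C6, the single bond between a pyrazole ring and a benzene ring, in this molecule: `NS(=O)(=O)c1cc[c:8](-[n:9]2[c:4](-[c:6]3[c:1]([OH:7])ccc(O)[cH:10]3)[cH:12]c(-c3ccc(Cl)cc3)[n:5]2)[cH:2]c1`.

B: C4 belongs to the five-membered ring, where it is bonded to N9 and C12. C6 belongs to a six-membered ring and is bonded to C1 and C10. That ring carries a second hydroxy group on the carbon bonded to C10.

A: What else hangs on the pyrazole?

B: N9 carries C8 of a benzene ring with a sulfonamide group at its far end. The carbon between C12 and N5 carries a chlorophenyl ring.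

A: What kind of step turns around C4-C6?

B: The step is a rotation around the bond that joins two aromatic rings, through the flat form.

A: Which groups stand on either side of the bond?

B: Next to the axis, C12 bears a hydrogen, N9 bears an aryl ring, C10 bears a hydrogen and C1 bears a hydroxy group.

A: The drawing leaves the path open. Which atoms face each other when the rings pass, and what does the calculation say about them?

B: OrbMol v2 (a neural network potential) provided the energies and structures. At the top of the barrier N9 faces C10 and C12 faces C1. The dihedral angle N9-C4-C6-C1 is 180° at the top of the barrier.

A: How far do the rings turn, and what happens to the bond they turn about?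

B: The angle between the two ring planes is about 55° in the starting form, 0° at the top of the barrier and about 55° in the final form. C4-C6 is 1.47 Å in the starting form, 1.48 Å at the top of the barrier and 1.47 Å in the final form.

A: How near do the atoms come at the two meeting places?

B: Where N9 passes C10, C8···H10 closes to 2.27 Å at the top of the barrier. At the top of the barrier, where C12 meets C1, H12···O7 is down to 2.17 Å.

A: What reference stands behind these figures?

B: The potential mimics ωB97M-V with def2-TZVPD.

A: Does any other bond take part in the motion?

B: C8-N9 turns as well on the way. That bond holds the sulfonamide-bearing ring to the pyrazole.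

A: What does the passage cost in energy, and where does it end?

B: Gas-phase electronic energy is meant, counted from the starting form. The path climbs to a saddle point 5.6 kcal/mol above the start. A single initial conformer lies behind the barrier. The end lies at 0.0 kcal/mol against the start, which counts as level.

A: What of the second way through the plane?

B: The passage with N9 facing C1 was not computed.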